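What does "the barrier" mean for the step `C[Se:4]c1ccc(Cl)cc1.C1CC1[C:8](=[O:5])[O:1][OH:3]>>C[Se@:4](c1ccc(Cl)cc1)=[O:3].C1CC1[C:8]([OH:5])=[O:1]`, and which numbers can be quoted for its one saddle point?

Se4 carries a methyl group and a para-chlorophenyl ring, and on the left-hand side it has no bond to oxygen. In the peracid, O3 is bonded to O1 and to H3, and O1 is bonded to the carbonyl carbon C8. That carbon also bears the doubly bonded O5 and a cyclopropyl ring. Reading across the arrow, Se4-O3 forms and H3-O5 forms, while O3-O1 breaks and O3-H3 breaks. Two bonds form and two break. C8-O5 drops to a single bond, and O1-C8 rises to a double bond. On the right, O3 stands on Se4 alone, and the cyclopropyl ring carries a carboxylic acid group.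

As drawn, from left to right, this step is an oxidation of a selenide to the selenoxide by a peracid.

One saddle point connects these two sides. How high is it? From which starting point is that height counted? How does it move when the energy is taken at another level on the same geometries?

The setting, unless another is named: electronic energy, ωB97M-V/def2-TZVP//B3LYP-D3(BJ)/def2-SVP, the gas phase, with a barrier measured from the separated molecules. The calculation gives a 13.6 kcal/mol barrier at ωB97M-V/def2-TZVP//B3LYP-D3(BJ)/def2-SVP in the gas phase, in electronic energy, above the separated molecules.

Those separated molecules are one possible zero. The two partners also form a complex, and that minimum stands at the reactant end of the path. It is a second starting point, and the same saddle point then has a 22.0 kcal/mol barrier at ωB97M-V/def2-TZVP//B3LYP-D3(BJ)/def2-SVP in the gas phase, in electronic energy, above the complex of the two partners. How far apart do the two zeros lie? Counted from the complex of the two partners the barrier in electronic energy at B3LYP-D3(BJ)/def2-SVP in the gas phase is 12.1 kcal/mol higher than counted from the separated molecules. The depth of the complex is no sharp number here: in a double-zeta basis close partners borrow each other's basis functions, and that lowers both the complex and the transition state by a few kcal/mol against the separated molecules.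

The second question concerns the level of theory. The geometries stay as they are, and only the energy calculation changes. With the saddle point and the minima on both sides kept as optimised at B3LYP-D3(BJ)/def2-SVP, the barrier in electronic energy above the separated molecules in the gas phase comes to 2.0 kcal/mol at B3LYP-D3(BJ)/def2-SVP, 15.5 kcal/mol at M06-2X/6-31G(d), 12.6 kcal/mol at ωB97X-D/def2-SVP, 13.9 kcal/mol at ωB97X-D/def2-TZVP and 13.6 kcal/mol at ωB97M-V/def2-TZVP.

Three of these levels can each be set against the level of the geometry. In electronic energy in the gas phase, the change from B3LYP-D3(BJ)/def2-SVP to M06-2X/6-31G(d)//B3LYP-D3(BJ)/def2-SVP raises the barrier, counted from the separated molecules, by 13.5 kcal/mol. Next, in electronic energy in the gas phase, the change from B3LYP-D3(BJ)/def2-SVP to ωB97X-D/def2-SVP//B3LYP-D3(BJ)/def2-SVP raises the barrier, counted from the separated molecules, by 10.6 kcal/mol. Then, in electronic energy in the gas phase, the change from B3LYP-D3(BJ)/def2-SVP to ωB97X-D/def2-TZVP//B3LYP-D3(BJ)/def2-SVP raises the barrier, counted from the separated molecules, by 11.9 kcal/mol.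

Where does the step lead? The step ends on a -32.4 kcal/mol reaction energy at B3LYP-D3(BJ)/def2-SVP in the gas phase, in electronic energy, between the minima at the two ends of the path. The calculation returns a -35.9 kcal/mol reaction energy at ωB97M-V/def2-TZVP//B3LYP-D3(BJ)/def2-SVP in the gas phase, in electronic energy, between the minima at the two ends of the path.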